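The two molecules as drawn are a butadiene with a bromine on one terminal carbon and an aldehyde whose carbonyl carbon hangs on a cyclopropane ring.

`Br/[CH:5]=[CH:8]/[CH:1]=[CH2:2].C1CC1[CH:7]=[O:6]>>Br[C@@H:5]1[CH:8]=[CH:1][CH2:2][O:6][C@H:7]1C1CC1`

The product is a six-membered ring holding one oxygen and one double bond, with the bromine and the cyclopropyl group on neighbouring ring carbons. Two bonds form, C5-C7 and C2-O6. In the calculation, the reactant end of the path is one complex in which the two partners lie side by side.

Bond by bond, the Wiberg order (IAO basis, at B3LYP-D3(BJ)/def2-SVP) at the reactant end of the path, then at the transition state, then at the product end: C5-C7 0.00, 0.43, 0.97; C2-O6 0.01, 0.41, 0.97; C8-C1 1.09, 1.44, 1.89; C5-C8 1.84, 1.40, 1.04; C1-C2 1.90, 1.42, 1.02; C7-O6 1.85, 1.42, 0.95.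

The reacting atoms close a ring of six atoms at the exo transition state. The transition state has a single imaginary frequency of 562i cm-1; of the stretching of the two forming bonds in that mode C5-C7 makes up the largest share, 53%.

The IAO charges on the labelled atoms, at B3LYP-D3(BJ)/def2-SVP, in e, again at the reactant end of the path, the transition state and the product end: C5 -0.20, -0.22, -0.13; C8 -0.14, -0.10, -0.15; C1 -0.13, -0.18, -0.15; C2 -0.28, -0.11, -0.04; C7 0.27, 0.16, 0.10; O6 -0.42, -0.43, -0.39.

C7 is the carbonyl carbon of the aldehyde, bonded to the cyclopropyl group and to O6, and it ends up next to the carbon that bears bromine. By the computed charges, the largest shift toward negative charge among the labelled atoms on the way to the transition state is C7's: 0.11 e. C2 is the unsubstituted methylene end of the diene, the carbon that becomes the ring neighbour of oxygen. The calculation finds that among the labelled atoms C2 has become more positive by 0.17 e on the way to the transition state, more than any other. Of the whole shift in charge on the labelled atoms about half lies before the transition state.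

Both C7 and C2 sit where one new bond meets one old double bond of the drawing. Reactant end of the path, transition state, product end: in that order, the sum of the Wiberg orders of the changing bonds that end at one atom: C7 (C5-C7 and C7-O6): 1.85, 1.85, 1.92, all three within 0.10 of each other; C2 (C2-O6 and C1-C2): 1.91, 1.83, 1.99, the transition state's neither the lowest nor the highest of the three by as much as 0.10.

For the bromodiene and the cyclopropyl aldehyde the computed climb to the transition state comes out as a barrier of 27.9 kcal/mol in electronic energy above the separated molecules at ωB97M-V/def2-TZVP//B3LYP-D3(BJ)/def2-SVP in the gas phase.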